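Student: One saddle point, and I keep seeing several numbers for its barrier. Which one is "the barrier"?

Tutor: Begin with the bonds in `CS(=O)(=O)[N:8]=[N+:5]=[N-:7].C/[CH:3]=[CH:2]\CO>>CS(=O)(=O)[N:8]1[N:5]=[N:7][C@@H:3](C)[C@H:2]1CO`. Two bonds have to form, N8-C2 and N7-C3. N8 is the azide nitrogen that carries the methylsulfonyl group, and it joins C2, the alkene carbon bearing the hydroxymethyl group. N7, the terminal nitrogen of the azide, joins C3, the alkene carbon bearing the methyl group. C2-C3 drops to a single bond, and N8-N5 drops to a single bond. The ring of the product has five atoms: N8, N5, N7, C3 and C2.

As drawn, from left to right, this step is a 1,3-dipolar cycloaddition of an azide to an alkene.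

A barrier is a difference between two energies, and that leaves some questions open. How high does the saddle point stand? From which starting point is its height counted? What becomes of the number when the level of theory changes on the same geometries?

Let us fix a convention. Here the level is ωB97M-V/def2-TZVP//B3LYP-D3(BJ)/def2-SVP in the gas phase, energies are told in electronic energy and a barrier is measured from the separated molecules, save where something else is named. For this step the calculation finds a 14.9 kcal/mol barrier in electronic energy above the separated molecules at ωB97M-V/def2-TZVP//B3LYP-D3(BJ)/def2-SVP in the gas phase. That is one answer to your question, and there are others.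

Take the starting point of the count. The separated molecules are one zero. The two partners also form a complex, the minimum at the reactant end of the path, and that minimum is a starting point of its own. The same saddle point carries a 24.3 kcal/mol barrier in electronic energy above the complex of the two partners at ωB97M-V/def2-TZVP//B3LYP-D3(BJ)/def2-SVP in the gas phase.

How far apart do these two zeros lie at the level that optimised the geometries? Counted from the complex of the two partners the barrier in electronic energy at B3LYP-D3(BJ)/def2-SVP in the gas phase is 13.7 kcal/mol higher than counted from the separated molecules. Keep basis-set superposition in mind: with a double-zeta basis, partners that sit close use each other's basis functions, so the complex and the saddle point both come out a few kcal/mol too low relative to the separated molecules.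

Now hold the geometries still and change only the level of theory, with the saddle point and both minima staying as optimised. On the geometries optimised at B3LYP-D3(BJ)/def2-SVP, the saddle point's and those of the minima on both sides, the barrier in electronic energy above the separated molecules in the gas phase comes to 6.0 kcal/mol at B3LYP-D3(BJ)/def2-SVP, 14.4 kcal/mol at B3LYP/6-31G(d), 13.2 kcal/mol at ωB97X-D/6-311+G(d,p) and 14.9 kcal/mol at ωB97M-V/def2-TZVP.

Each of the other levels can also be set against the level that optimised the geometries. From B3LYP-D3(BJ)/def2-SVP to B3LYP/6-31G(d)//B3LYP-D3(BJ)/def2-SVP the barrier, counted from the separated molecules, rises by 8.4 kcal/mol; both barriers are in electronic energy in the gas phase. From B3LYP-D3(BJ)/def2-SVP to ωB97X-D/6-311+G(d,p)//B3LYP-D3(BJ)/def2-SVP the barrier, counted from the separated molecules, rises by 7.2 kcal/mol; both barriers are in electronic energy in the gas phase.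

Where does the step lead? The step has a reaction energy that comes to -24.3 kcal/mol in electronic energy between the minima at the two ends of the path at ωB97M-V/def2-TZVP//B3LYP-D3(BJ)/def2-SVP in the gas phase. The optimisation has a reaction energy that comes to -19.9 kcal/mol in electronic energy between the minima at the two ends of the path at B3LYP-D3(BJ)/def2-SVP in the gas phase.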